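`C[CH-:6][NH+:3]=[CH2:5].N[CH:2]=O`

At first sight the forecaster pictured a concerted insertion: C6 would attack the carbonyl carbon C2 while H2 would migrate to C5. It reasoned that C6 should be a strong nucleophile. The forecaster thought that the amino group on C2 should make H2 moderately hydridic, and that C5 should be ready to receive it. It argued that the price should lie in breaking a strong carbon-hydrogen bond at a carbonyl that the amino group would stabilise. The forecaster expected a barrier above that of ordinary dipolar cycloadditions. For the geometry it expected the attack at C2 to lead, with C6-C2 partly formed and C2-H2 stretched but short of its midpoint. It reasoned that one change so advanced and another so slight should make the transition state central.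

What has to be settled at the outset is who carries what. Partner A is `[CH2:5]=[NH+:3][CH-:6]C`, which bears N3, C5 and C6, and partner B is `N[CH:2]=O`, which bears C2 and H2. As drawn, C6 carries a methyl group and is bonded to N3, and N3 is double-bonded to C5. C2 carries the amino group, the carbonyl oxygen and H2. From these structures, C6-C2 forms, C2-H2 breaks and C5-H2 forms.

How much energy is at stake in this step? Here energies are given in electronic energy at ωB97M-V/def2-TZVP//B3LYP-D3(BJ)/def2-SVP in the gas phase, unless something else is named, and a barrier is counted from the complex of the two partners. The calculation assigns the step a reaction energy of -52.9 kcal/mol in electronic energy between the minima at the two ends of the path at ωB97M-V/def2-TZVP//B3LYP-D3(BJ)/def2-SVP in the gas phase.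

What has to be paid to reach the transition state? Each partner must take on its new shape, and that shape has a price. Partner A needs 24.1 kcal/mol of electronic energy to distort partner A into its transition-state shape at B3LYP-D3(BJ)/def2-SVP in the gas phase. Partner B needs 17.1 kcal/mol of electronic energy to distort partner B into its transition-state shape at B3LYP-D3(BJ)/def2-SVP in the gas phase. Set against these stands an electronic interaction energy of -26.9 kcal/mol between the two distorted partners at the transition state at B3LYP-D3(BJ)/def2-SVP in the gas phase. The 24.1 kcal/mol of electronic energy to distort partner A, the 17.1 kcal/mol of electronic energy to distort partner B and the electronic interaction energy of -26.9 kcal/mol between them add up to the barrier of 14.3 kcal/mol in electronic energy above the separated molecules at B3LYP-D3(BJ)/def2-SVP in the gas phase.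

How high, then, is the climb from the complex? The calculation arrives at an 18.9 kcal/mol barrier in electronic energy above the complex of the two partners at ωB97M-V/def2-TZVP//B3LYP-D3(BJ)/def2-SVP in the gas phase. The blind forecast of 28.0 kcal/mol for the barrier in electronic energy above the complex of the two partners at ωB97M-V/def2-TZVP//B3LYP-D3(BJ)/def2-SVP in the gas phase was 9.1 kcal/mol too high.

Next, how close are the reacting atoms at the top of the climb? Take the new carbon-carbon bond: the product end has C6-C2 measuring 1.55 Å at the product end of the path, and the transition state has C6-C2 measuring 2.13 Å at the transition state. The forecast of 2.10 Å for C6-C2 was 0.03 Å too short, which counts as a hit.

What about the bond that must break? The reactant end has C2-H2 measuring 1.12 Å at the reactant end of the path, and the transition state has C2-H2 measuring 1.29 Å at the transition state. For this bond, the forecast of 1.35 Å for C2-H2 was 0.06 Å too long, which counts as a hit.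

One distance remains, at the carbon that receives H2: the transition state has C5-H2 measuring 1.58 Å, and the product end has C5-H2 measuring 1.11 Å at the product end of the path.

How many stages does the path have? Along the path the bonds change in one stage.

How far has each bond come along its change? Here by bond order is meant the Wiberg bond order in the IAO basis, by charge the IAO charge, at B3LYP-D3(BJ)/def2-SVP. The optimised structure has C6-C2 with a bond order of 0.36 at the transition state and C5-H2 with a bond order of 0.34. Beside them stand C2-H2 with a bond order of 0.59 and C6-N3 with a bond order of 1.27.

Has charge moved between the molecules by this point? Partner A has given up 0.15 e of charge at the transition state, and partner B has taken up 0.15 e of charge at the transition state.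

Bond orders alone give no scale, and a scale needs the distance from each start to each finish. C6-C2 has covered 39% of the way to its product bond order at the transition state, and C5-H2 has covered 36% of the way to its product bond order. C2-H2 has covered 34% of the way to its product bond order. On average the three forming and breaking bonds stand at 36% of their change in bond order.

Where on the path, then, does the transition state lie? The blind forecast that the transition state would be central does not hold: the transition state is early.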